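A: Start with the bonds in `CO[CH:2](OC)[c:5]1[n:8][o:3][c:9](=O)[o:6]1`. C2-C5 breaks, C2-N8 forms, N8-O3 breaks and C9-O6 breaks. C2 carries two methoxy groups and one hydrogen, and that whole group ends up on nitrogen.

B: What remains of the ring?

A: The five-membered ring opens into two molecules, `CO[CH:2]([N:8]=[C:5]=[O:6])OC` and `O=[C:9]=[O:3]`. C5-O6 rises to a double bond, and O3-C9 rises to a double bond.

B: All of that passes through one saddle point. How high does it stand? From which starting point do we count? Does the number shift when the level of theory changes, and what does a continuum medium do to it?

A: Take them in turn. What follows is electronic energy at ωB97M-V/def2-TZVP on geometries from B3LYP-D3(BJ)/def2-SVP in the gas phase wherever nothing else is named, with each barrier counted from the reactant at its lowest located minimum. On that convention the step has a barrier in electronic energy above the reactant at its lowest located minimum at ωB97M-V/def2-TZVP//B3LYP-D3(BJ)/def2-SVP in the gas phase that comes to 41.8 kcal/mol.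

B: Is there another place to count from?

A: Yes, there is a second starting point, and it gives a barrier in electronic energy above the minimum at the reactant end of the path at ωB97M-V/def2-TZVP//B3LYP-D3(BJ)/def2-SVP in the gas phase that comes to 40.3 kcal/mol.

B: Now keep the structures as they are and change the level. What does each one give?

A: With the saddle point and the minima on both sides kept as optimised at B3LYP-D3(BJ)/def2-SVP, the barrier in electronic energy above the reactant at its lowest located minimum in the gas phase comes to 33.8 kcal/mol at B3LYP-D3(BJ)/def2-SVP, 38.9 kcal/mol at ωB97X-D/6-311+G(d,p), 43.2 kcal/mol at ωB97X-D/def2-SVP, 41.8 kcal/mol at ωB97X-D/def2-TZVP and 41.8 kcal/mol at ωB97M-V/def2-TZVP.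

B: Set each of the hybrid functionals with the range separation against the level of the geometry, one at a time.

A: With the diffuse basis, in electronic energy in the gas phase, the change from B3LYP-D3(BJ)/def2-SVP to ωB97X-D/6-311+G(d,p)//B3LYP-D3(BJ)/def2-SVP raises the barrier, counted from the reactant at its lowest located minimum, by 5.1 kcal/mol. With the small basis, in electronic energy in the gas phase, the change from B3LYP-D3(BJ)/def2-SVP to ωB97X-D/def2-SVP//B3LYP-D3(BJ)/def2-SVP raises the barrier, counted from the reactant at its lowest located minimum, by 9.4 kcal/mol. With the triple-zeta basis, in electronic energy in the gas phase, the change from B3LYP-D3(BJ)/def2-SVP to ωB97X-D/def2-TZVP//B3LYP-D3(BJ)/def2-SVP raises the barrier, counted from the reactant at its lowest located minimum, by 8.0 kcal/mol.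

B: That leaves the medium. What happens in the polar solvent, under each of the two continuum models?

A: Going from the gas phase to a conductor-like polarizable continuum model of acetonitrile at B3LYP-D3(BJ)/def2-SVP, in electronic energy, raises the barrier, counted from the reactant at its lowest located minimum, by 1.1 kcal/mol. Next, going from the gas phase to the SMD (solvation model based on density) continuum model of acetonitrile at B3LYP-D3(BJ)/def2-SVP, in electronic energy, moves the barrier, counted from the reactant at its lowest located minimum, by 0.8 kcal/mol, which counts as about the same.

B: And in the other solvent, with the same two models?

A: Going from the gas phase to a conductor-like polarizable continuum model of toluene at B3LYP-D3(BJ)/def2-SVP, in electronic energy, moves the barrier, counted from the reactant at its lowest located minimum, by 0.6 kcal/mol, which counts as about the same. Finally, going from the gas phase to the SMD (solvation model based on density) continuum model of toluene at B3LYP-D3(BJ)/def2-SVP, in electronic energy, moves the barrier, counted from the reactant at its lowest located minimum, by 0.3 kcal/mol, which counts as about the same.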